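`COC(=O)[N:3]=[N+:9]=[N-:2].COC(=O)C[C:7](C)=[CH2:8]`

On the azide, N3 carries a methoxycarbonyl group, N9 sits in the middle, and N2 at the far end carries nothing. On the alkene, C8 is a bare methylene end, while C7 carries a methyl group and a methylene arm that ends in a methyl ester. Drawn out, the step is `COC(=O)[N:3]=[N+:9]=[N-:2].COC(=O)C[C:7](C)=[CH2:8]>>COC(=O)C[C@@:7]1(C)[N:2]=[N:9][N:3](C(=O)OC)[CH2:8]1`. The step drawn here, read from left to right, is a 1,3-dipolar cycloaddition of an azide to an alkene. N3-C8 and N2-C7 form, so a ring of five atoms closes, and C8-C7 and N3-N9 each drop to a single bond.

From these structures, what should the climb cost? The forecaster reasoned that the azide would have to bend and that the two partners would give up freedom of movement. The forecaster thought the acyl group on the azide and the electron-rich alkene would take part of that cost away. Forming the quaternary carbon at C7 should put some of it back. The forecaster reasoned that swapping the alkene's double bond and one of the azide's linked double bonds for two new single bonds should release plenty of energy. The new ring would cost only a modest price. The quaternary carbon and a supposed loss of conjugation between the methoxycarbonyl group and the azide should hand some of that energy back, though the forecaster was probably mistaken to count such a loss, since the lone pair on N3 stays conjugated with the carbonyl in the product.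

For the numbers that come next, here the level is ωB97M-V/def2-TZVP//B3LYP-D3(BJ)/def2-SVP in the gas phase, energies are told in electronic energy and a barrier is measured from the separated molecules, save where something else is named. The calculation finds a barrier that comes to 21.6 kcal/mol in electronic energy above the separated molecules at ωB97M-V/def2-TZVP//B3LYP-D3(BJ)/def2-SVP in the gas phase. The blind forecast of 21.0 kcal/mol for the barrier in electronic energy above the separated molecules at ωB97M-V/def2-TZVP//B3LYP-D3(BJ)/def2-SVP in the gas phase proved 0.6 kcal/mol too low, which counts as a hit.

Now the other kinds of energy for this same saddle point. Zero-point energy brings a barrier that comes to 22.4 kcal/mol in electronic energy with zero-point energy above the separated molecules at ωB97M-V/def2-TZVP//B3LYP-D3(BJ)/def2-SVP in the gas phase. Enthalpy brings a barrier that comes to 22.1 kcal/mol in enthalpy above the separated molecules at ωB97M-V/def2-TZVP//B3LYP-D3(BJ)/def2-SVP in the gas phase.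

Activation, for a chemist, is the gap between the transition state and the starting point once heat and disorder are counted in, and it is the figure read as the real price of the step. The harmonic treatment yields a barrier that comes to 35.0 kcal/mol in free energy (harmonic, 1 atm) above the separated molecules at ωB97M-V/def2-TZVP//B3LYP-D3(BJ)/def2-SVP in the gas phase. Treating the low modes after Grimme yields a barrier that comes to 36.0 kcal/mol in free energy (low modes after Grimme, 1 atm) above the separated molecules at ωB97M-V/def2-TZVP//B3LYP-D3(BJ)/def2-SVP in the gas phase. Changing the standard state leads to a barrier that comes to 33.1 kcal/mol in free energy (harmonic, 1 M) above the separated molecules at ωB97M-V/def2-TZVP//B3LYP-D3(BJ)/def2-SVP in the gas phase. With both changes in place, the step has a barrier that comes to 34.1 kcal/mol in free energy (low modes after Grimme, 1 M) above the separated molecules at ωB97M-V/def2-TZVP//B3LYP-D3(BJ)/def2-SVP in the gas phase.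

A second starting point is the complex that the two partners form. Counted from there, the saddle point has a barrier that comes to 26.7 kcal/mol in electronic energy above the complex of the two partners at ωB97M-V/def2-TZVP//B3LYP-D3(BJ)/def2-SVP in the gas phase. In free energy, the same complex gives a barrier that comes to 29.7 kcal/mol in free energy (harmonic, 1 M) above the complex of the two partners at ωB97M-V/def2-TZVP//B3LYP-D3(BJ)/def2-SVP in the gas phase.

Where does the step lead? The path ends with a reaction energy that comes to -25.9 kcal/mol in electronic energy between the minima at the two ends of the path at ωB97M-V/def2-TZVP//B3LYP-D3(BJ)/def2-SVP in the gas phase. A second method shows a reaction energy that comes to -23.0 kcal/mol in electronic energy between the minima at the two ends of the path at B3LYP-D3(BJ)/def2-SVP in the gas phase. The two sides show a reaction energy that comes to -33.8 kcal/mol in electronic energy between the separate, relaxed molecules of the two sides at ωB97M-V/def2-TZVP//B3LYP-D3(BJ)/def2-SVP in the gas phase. The blind forecast of -29.0 kcal/mol for the reaction energy in electronic energy between the separate, relaxed molecules of the two sides at ωB97M-V/def2-TZVP//B3LYP-D3(BJ)/def2-SVP in the gas phase proved 4.8 kcal/mol too high.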